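Notes to self on this step, starting from the drawing: `CC(C)(C)[C:9]1=[CH:4][CH:6]=[CH:8][C@H:7]1[SiH3:2]>>CC(C)(C)[C@:9]1([SiH3:2])[CH:4]=[CH:6][CH:8]=[CH:7]1`. The ring has five carbons. C7 carries the silyl group and one hydrogen. Its ring neighbour C9 carries the tert-butyl group and is double-bonded to C4. On the product side, C9 holds both the tert-butyl and the silyl group, and C7 keeps its hydrogen.

The step drawn here, read from left to right, is a [1,5]-sigmatropic shift of a silyl group around a cyclopentadiene ring.

From the drawing, Si2-C9 forms and Si2-C7 breaks. The ring rearranges in the same step: C7-C8 and C4-C6 rise to double bonds, while C9-C4 and C6-C8 drop to single bonds. What are the two silicon-carbon distances at the saddle point? How far has each bond come there? Where on the path does that point lie? How high is the climb, and where does the step end?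

Silicon starts out with an Si2-C7 distance of 1.92 Å at the reactant end of the path and ends up with an Si2-C9 distance of 1.94 Å at the product end of the path. The optimised saddle point has lengths of 2.18 Å for Si2-C9 and 2.14 Å for Si2-C7 at the transition state.

Now for progress. Here, by bond order is meant the Wiberg bond order in the IAO basis, by charge the IAO charge, at B3LYP-D3(BJ)/def2-SVP. Si2-C9 stands at 50% of its change in bond order at the transition state, and Si2-C7 stands at 48% of its change in bond order. On average the two forming and breaking bonds stand at 49% of their change in bond order, and the calculation has a synchronicity of 0.98 at the transition state. Around the ring, the saddle point has a bond order of 1.32 for C7-C8 at the transition state and a bond order of 1.44 for C4-C6. The two bonds drawn double in the reactant show a bond order of 1.33 for C9-C4 and a bond order of 1.46 for C6-C8.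

Placing it on the path: the transition state is central, and along the path the bonds change in one stage.

Next, the height of the climb. Note that what follows is electronic energy at ωB97M-V/def2-TZVP on geometries from B3LYP-D3(BJ)/def2-SVP in the gas phase, with each barrier counted from the reactant at its lowest located minimum, wherever nothing else is named. The calculation gives a barrier that comes to 12.5 kcal/mol above the reactant at its lowest located minimum, in electronic energy at ωB97M-V/def2-TZVP//B3LYP-D3(BJ)/def2-SVP in the gas phase. What about other functionals? In the calculation, the barrier in electronic energy above the reactant at its lowest located minimum in the gas phase, always with the saddle point and the minima on both sides as optimised at B3LYP-D3(BJ)/def2-SVP, comes to 14.3 kcal/mol at B3LYP-D3(BJ)/def2-SVP, 11.1 kcal/mol at PBE0-D3(BJ)/def2-TZVP, 14.3 kcal/mol at ωB97X-D/6-311+G(d,p), 13.8 kcal/mol at ωB97X-D/def2-TZVP and 12.5 kcal/mol at ωB97M-V/def2-TZVP. And with a continuum around the molecule? At B3LYP-D3(BJ)/def2-SVP, in electronic energy, the SMD (solvation model based on density) continuum model of toluene in place of the gas phase moves the barrier, counted from the reactant at its lowest located minimum, by 0.1 kcal/mol: the two values count as about the same.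

The step closes with a 2.5 kcal/mol reaction energy between the reactant and the product, each at its lowest located minimum, in electronic energy at ωB97M-V/def2-TZVP//B3LYP-D3(BJ)/def2-SVP in the gas phase.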